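`CO[CH:1]=[C:3]=O.COC(=O)OC[CH:7]=[O:9]>>COC(=O)OC[C@@H:7]1[C@@H:1](OC)[C:3](=O)[O:9]1`

`CO[CH:1]=[C:3]=O.CC(C)(C)OC[CH:7]=[O:9]>>CO[C@@H:1]1[C:3](=O)[O:9][C@H:7]1COC(C)(C)C`

Each of the two reactions drawn here, read from left to right, is a [2+2] cycloaddition of a ketene with a carbonyl compound to a beta-lactone.

Both the methoxycarbonyloxy member and the tert-butoxy member start from the same ketene: C1 carries a methoxy group and a hydrogen, and C3, the middle carbon, carries the ketene oxygen. Each partner is an aldehyde, with a hydrogen on C7 and a double bond from C7 to O9. Two bonds form in both reactions: C1-C7 joins the ketene end to the aldehyde carbon, and C3-O9 joins the middle ketene carbon to the aldehyde oxygen. C1-C3 drops to a single bond, and C7-O9 drops to a single bond. Nothing leaves either molecule.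

The one change lies in the aldehyde. C7 bears a methylene carbon, and that carbon bears an oxygen. In the methoxycarbonyloxy member this oxygen belongs to a methoxycarbonyloxy group, a carbonate ending in a methyl group; in the tert-butoxy member it belongs to a tert-butoxy group, an ether. The changed group sits on the carbon next to C7, off the reacting atoms themselves.

Each product holds a four-membered lactone ring. C3 is its carbonyl carbon, O9 its ring oxygen, the methoxy group is on C1, and the methylene carbon with its group hangs from C7.

The kind of energy and the level stay the same throughout: electronic energy, at B3LYP-D3(BJ)/def2-SVP; no lower barrier is named where the two lie within 1.0 kcal/mol; the energies in both media rest on the geometries optimised in the gas phase; for either member a barrier is the height above the separated molecules.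

The barriers in the gas phase are 7.4 kcal/mol for the methoxycarbonyloxy member and 7.5 kcal/mol for the tert-butoxy member: 0.1 kcal/mol apart, and so too close to call.

In a conductor-like polarizable continuum model of acetonitrile the calculation gives 10.4 kcal/mol for the methoxycarbonyloxy member and 7.9 kcal/mol for the tert-butoxy member; between the two lies a gap of 2.5 kcal/mol, the tert-butoxy member being the lower.

Going from the gas phase to the conductor-like model of acetonitrile, the barrier of the methoxycarbonyloxy member moves by +3.0 kcal/mol, that of the tert-butoxy member by +0.4 kcal/mol: the gap (the tert-butoxy member's barrier less the methoxycarbonyloxy member's) goes from +0.1 kcal/mol to -2.5 kcal/mol and so moves by 2.6 kcal/mol.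

For the 455 pairs counted in this class, which 355 reactions make up, the median size of a barrier's move is 0.9 kcal/mol, that of a gap's move 0.7 kcal/mol; 1.5 kcal/mol or less is the move of eight gaps in ten; of the 332 pairs whose gap is called in the gas phase, the order in the conductor-like model of acetonitrile is the same in 306, the reverse in 5 and too close to call in 21; this pair is among those counted.

For a further pair of this class, the gap in the gas phase stands for the gap in the conductor-like model of acetonitrile, give or take 1.5 kcal/mol in eight cases of ten; a barrier by itself moves by 0.9 kcal/mol in the median, more than a gap (0.7 kcal/mol) but less than twice as far; the 1.5 kcal/mol comes from the spread of the gaps' moves and says nothing of the error of the continuum model.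

The gap of this pair moves by 2.6 kcal/mol, which lies beyond the 1.5 kcal/mol that covers eight cases of ten; and an order that cannot be called in the gas phase is called in the conductor-like model of acetonitrile: the lower barrier is the tert-butoxy member's.

How often such an estimate holds was counted on some computed cases of the class; for further cases it may hold less often.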